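`CC(=O)O/[CH:7]=[CH:6]/[CH:5]=[CH2:4].C[C:9](c1ccco1)=[S:8]`

Which bonds have to be made and broken among C4, C5, C6, C7, S8 and C9 in `CC(=O)O/[CH:7]=[CH:6]/[CH:5]=[CH2:4].C[C:9](c1ccco1)=[S:8]>>CC(=O)O[C@@H:7]1[CH:6]=[CH:5][CH2:4][C@:9](C)(c2ccco2)[S:8]1`?

As drawn, from left to right, this step is a hetero-Diels-Alder reaction of a diene with a thiocarbonyl compound.

What are the two molecules on the left? The diene is a chain of four carbons, C4 to C7, with its double bonds at C4-C5 and C6-C7 and a single bond at C5-C6. C4 is a methylene end. C7 carries one hydrogen and, through oxygen, the acetoxy group, and the C6-C7 double bond is drawn trans. Its partner is a thioketone: C9 is doubly bonded to S8 and bears a methyl group and a furan ring, attached through the ring carbon next to the furan oxygen.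

What is new on the right? There is one molecule on this side. C4-C9 forms, joining the methylene end of the diene to the thiocarbonyl carbon. C7-S8 forms, joining the carbon with the acetoxy group to sulfur. These new bonds close a ring of six atoms: C4, C5, C6, C7, S8 and C9.

What is gone? No link between two atoms is cut; double bonds give way. C9-S8 drops to a single bond, as do C4-C5 and C6-C7. C5-C6 rises to a double bond, the one double bond of the new ring.

What stands at the reacting atoms in the product? C4 is now a ring methylene. C7 is a stereocentre with its hydrogen and acetoxy group, and C9 is a stereocentre with its methyl group and furan ring. Both configurations are drawn as defined.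

Reaction energies are differences between the separate, relaxed molecules of the two sides; electronic energies in the gas phase are used throughout; one set of geometries, optimised at B3LYP-D3(BJ)/def2-SVP, serves both levels.

The reaction energy of this step is -29.8 kcal/mol at B3LYP-D3(BJ)/def2-SVP, -35.0 kcal/mol at ωB97M-V/def2-TZVP; that is a shift of -5.2 kcal/mol.

Among the 160 steps counted for this class, shifts run from -5.9 kcal/mol to -1.6 kcal/mol in eight cases of ten, with a median of -3.8 kcal/mol; this step, one of those counted, lies inside that span.

On a further step of the class, take 3.8 kcal/mol off its reaction energy at B3LYP-D3(BJ)/def2-SVP to estimate the one at ωB97M-V/def2-TZVP, give or take 2.2 kcal/mol, that span's farthest reach from its median; the margin is on the shift between the two levels alone, not on how accurate either level is; a margin of more than half the median (2.2 kcal/mol on 3.8 kcal/mol) leaves the sign of the shift settled in eight cases of ten and its size open between -5.9 kcal/mol and -1.6 kcal/mol: what carries over is which way, not how far.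

Applied to this step, the rule turns -29.8 kcal/mol into -33.6 kcal/mol (less 3.8 kcal/mol), against -35.0 kcal/mol at ωB97M-V/def2-TZVP; the difference, 1.4 kcal/mol, is inside the margin; without the median shift the two values lie 5.2 kcal/mol apart.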